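The question: what barrier does this step carry at each level of theory, and how far does each number lie from the one at the level of the geometry?

At the saddle point of `[H]/N=[CH:7]/[C:1](=O)O.N/[N:3]=[CH:9]/[NH2:2]>>[H]/[N:2]=[CH:9]/[N:3](N)[C:1](=O)O.N=[CH2:7]`, the reacting atoms form a ring of six atoms: C1, C7, H2, N2, C9 and N3. Reading around this ring, the drawn structures name the changes. C1-C7 breaks and C1-N3 forms, so the carbon of the carboxylic acid group passes from C7 to N3. N2-H2 breaks and C7-H2 forms, so H2 passes from N2 to C7. N2-C9 rises to a double bond and C9-N3 drops to a single bond. The products are the imine built on C7 and a molecule in which N3 bears its amino group, C1 and C9.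

The saddle point and the minima on both sides were optimised at B3LYP-D3(BJ)/def2-SVP in the gas phase. Every other level here is a single point on those structures. How high is the barrier at each level? What reaction energy belongs to each? How far does each barrier lie from the one at the level of the geometry?

The level is B3LYP-D3(BJ)/def2-SVP in the gas phase and the energies are given in electronic energy, unless something else is named; a barrier is counted from the separated molecules. For the level of the geometry, the calculation gives a barrier in electronic energy above the separated molecules at B3LYP-D3(BJ)/def2-SVP in the gas phase that comes to 38.7 kcal/mol. Keeping the basis set of the geometry, the next single point yields a barrier in electronic energy above the separated molecules at B3LYP/def2-SVP//B3LYP-D3(BJ)/def2-SVP in the gas phase that comes to 45.3 kcal/mol. Two further single points change the basis set as well, and the one named here brings a barrier in electronic energy above the separated molecules at M06-2X/def2-TZVP//B3LYP-D3(BJ)/def2-SVP in the gas phase that comes to 45.9 kcal/mol. The remaining single point returns a barrier in electronic energy above the separated molecules at ωB97M-V/def2-TZVP//B3LYP-D3(BJ)/def2-SVP in the gas phase that comes to 46.6 kcal/mol.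

Now the reaction energies, taken in the same sequence. The step as drawn has a -2.7 kcal/mol reaction energy in electronic energy between the separate, relaxed molecules of the two sides at B3LYP-D3(BJ)/def2-SVP in the gas phase. The next single point yields a -1.7 kcal/mol reaction energy in electronic energy between the separate, relaxed molecules of the two sides at B3LYP/def2-SVP//B3LYP-D3(BJ)/def2-SVP in the gas phase. The third entry in the sequence is a -3.0 kcal/mol reaction energy in electronic energy between the separate, relaxed molecules of the two sides at M06-2X/def2-TZVP//B3LYP-D3(BJ)/def2-SVP in the gas phase. The sequence closes with a -2.0 kcal/mol reaction energy in electronic energy between the separate, relaxed molecules of the two sides at ωB97M-V/def2-TZVP//B3LYP-D3(BJ)/def2-SVP in the gas phase.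

That leaves the shifts of the barrier against the level of the geometry, in the same sequence once again. Going from B3LYP-D3(BJ)/def2-SVP to B3LYP/def2-SVP//B3LYP-D3(BJ)/def2-SVP, in electronic energy in the gas phase, raises the barrier, counted from the separated molecules, by 6.6 kcal/mol. Next, going from B3LYP-D3(BJ)/def2-SVP to M06-2X/def2-TZVP//B3LYP-D3(BJ)/def2-SVP, in electronic energy in the gas phase, raises the barrier, counted from the separated molecules, by 7.2 kcal/mol. Finally, going from B3LYP-D3(BJ)/def2-SVP to ωB97M-V/def2-TZVP//B3LYP-D3(BJ)/def2-SVP, in electronic energy in the gas phase, raises the barrier, counted from the separated molecules, by 7.9 kcal/mol.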